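What barrier and what transition state belong to the step `C[C@@:7](N)([C:1](=O)O)[CH2:4][OH:8]>>C[C:7](N)=[CH2:4].O=[C:1](O)[OH:8]`? The forecaster could see the structures, the bonds that change, the level and the medium; it could see no number of the calculation. Read off the drawing, C7 bears a methyl group, an amino group, the carboxyl carbon C1 and the methylene carbon C4, and C4 bears the hydroxyl oxygen O8. C1-O8 forms, C7-C1 breaks, C4-O8 breaks, and C7-C4 rises to a double bond, which leaves an enamine and carbonic acid.

The forecaster reasoned that a ring of these four atoms at the transition state would be poorly aligned for orbital overlap. It expected O8 to attack the carboxyl carbon while still bound to C4, and it thought that this would force an awkward geometry. It thought the amino group on C7 would help a little as C7-C1 lengthens, and it expected the methyl group to give some help to the incipient alkene. The forecaster concluded that neither group would do much for the barrier. The forecaster argued that the step would trade a carbon-carbon single bond and a carbon-oxygen single bond for a carbon-oxygen single bond and a carbon-carbon pi bond. It expected the step to be uphill, which should push the transition state toward the product side. It concluded that the transition state would be late. The forecaster pictured C7-C1 stretched beyond its normal length at that point. It expected C1-O8 to be still fairly long there, since the oxygen should reach the carboxyl carbon only as the ring opens.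

The calculation comes next. The level is ωB97M-V/def2-TZVP//B3LYP-D3(BJ)/def2-SVP in the gas phase and the energies are given in electronic energy, unless something else is named; a barrier is counted from the minimum at the reactant end of the path. For the balance of the step it has a 2.8 kcal/mol reaction energy in electronic energy between the minima at the two ends of the path at ωB97M-V/def2-TZVP//B3LYP-D3(BJ)/def2-SVP in the gas phase. To react, the molecule has to pass a barrier of 72.6 kcal/mol in electronic energy above the minimum at the reactant end of the path at ωB97M-V/def2-TZVP//B3LYP-D3(BJ)/def2-SVP in the gas phase. The blind forecast of 68.0 kcal/mol for the barrier in electronic energy above the minimum at the reactant end of the path at ωB97M-V/def2-TZVP//B3LYP-D3(BJ)/def2-SVP in the gas phase was 4.6 kcal/mol too low.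

Now the geometry. The two bonds to be broken start out as C7-C1 at 1.54 Å at the reactant end of the path and C4-O8 at 1.41 Å. Of these two, the carbon-carbon bond appears in the ring as C7-C1 at 1.80 Å at the transition state. The forecast of 2.10 Å for C7-C1 was 0.30 Å too long. The new carbon-oxygen bond appears as C1-O8 at 1.56 Å. The forecast of 1.95 Å for C1-O8 was 0.39 Å too long. The same structure has C4-O8 at 1.97 Å. The path closes with C1-O8 at 1.33 Å at the product end of the path.

Lengths alone leave the state of the bonding open, so bond orders come in here. The bond orders are of Wiberg's kind, in the IAO basis and the charges are IAO charges, at B3LYP-D3(BJ)/def2-SVP. The bonds at the carboxyl carbon carry a bond order of 0.68 for C1-O8 at the transition state and a bond order of 0.54 for C7-C1. The remaining two carry a bond order of 0.38 for C4-O8 and a bond order of 1.23 for C7-C4. Set against the two ends of the path, C1-O8 has made 63% of its change in bond order, and C4-O8 has made 62% of its change in bond order. For the carbon-carbon bond, C7-C1 has made 41% of its change in bond order. Along the path C7-C1 lags behind C1-O8, and along the path the bonds change in one stage. The three forming and breaking bonds have made 55% of their change in bond order on average at the transition state. As for the look of the transition state, the blind forecast that the transition state would be late does not hold: the transition state is central.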